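The bonds to watch in `O=[S:5]1(=O)[CH2:9][CH:8]=[C:2](c2ccccc2Cl)[CH2:4]1>>O=[S:5]=O.Clc1ccccc1[C:2]([CH:8]=[CH2:9])=[CH2:4]` are C9-S5, C4-S5, C9-C8, C2-C4 and C8-C2. The step drawn here, read from left to right, is a cheletropic loss of sulfur dioxide from a 3-sulfolene to a diene.

The reactant is a single molecule, built on a five-membered ring of one sulfur atom and four carbon atoms. Going round the ring from sulfur, the atoms run S5, C9, C8, C2, C4 and back to S5. S5 carries two oxygen atoms, each drawn with a double bond, and both oxygens stay on it through the step. C9 and C4 are the two methylene carbons, and each is bonded to the sulfur. C8 bears one hydrogen. C2 bears the aryl group, a benzene ring with a chlorine on the carbon next to the point of attachment. The ring double bond lies between C8 and C2, and C2 is also bonded to C4.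

No bond forms between atoms that are apart in the reactant. What has to go is the pair of links from sulfur to carbon: C9-S5 breaks and C4-S5 breaks. The sulfur leaves with its two oxygens as `O=S=O`. The four carbons remain joined as an open chain, in the sequence C9, C8, C2, C4. In that chain C9-C8 rises to a double bond, C2-C4 rises to a double bond, and C8-C2 drops to a single bond. The diene `[CH2:9]=[CH:8][C:2](=[CH2:4])c1ccccc1Cl` therefore has methylene ends at C9 and C4, with the chlorine-bearing aryl group still on C2.

Electronic energies in the gas phase, barriers from the reactant at its lowest located minimum; both levels on geometries from B3LYP-D3(BJ)/def2-SVP. The barrier of this step: 19.3 kcal/mol at B3LYP-D3(BJ)/def2-SVP; 24.7 kcal/mol at B3LYP-D3(BJ)/def2-TZVP; the move, +5.4 kcal/mol. In its class, 477 steps computed alike, the same change comes to +5.2 kcal/mol in the median and to between +3.7 kcal/mol and +6.3 kcal/mol in eight of ten: this step lies inside that span. In eight of ten or more of these steps the class's median, added to the barrier at B3LYP-D3(BJ)/def2-SVP, gave the barrier at B3LYP-D3(BJ)/def2-TZVP to within 1.5 kcal/mol: on a next step of the class computed alike allow for that much. Held against this step: the sum, 24.5 kcal/mol, lies 0.2 kcal/mol from the barrier at B3LYP-D3(BJ)/def2-TZVP, 24.7 kcal/mol: inside the allowance. This step's barrier is better taken from ωB97M-V/def2-TZVP, which on the same geometries gives 33.2 kcal/mol.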